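`COC(OC)[S@@+:3]([CH2-:5])[C:2](C)(C)[CH3:1]>>COC(OC)[S:3][CH3:5].C[C:2](C)=[CH2:1]`

`C[C:2](C)([S@@+:3](c1cc(F)cc(F)c1)[CH2-:5])[CH3:1]>>Fc1cc(F)cc([S:3][CH3:5])c1.C[C:2](C)=[CH2:1]`

Each of the two reactions drawn here, read from left to right, is an alpha',beta elimination of a free sulfonium ylide over five centres, the ylide carbon taking the beta hydrogen, giving an alkene and a sulfide.

The single change between the two structures is the group on S3: a dimethoxymethyl group in the dimethoxymethyl member, a 3,5-difluorophenyl group in the 3,5-difluorophenyl member. Each reactant has a sulfur, S3, with the formal positive charge and three carbon substituents: the varied group, the methylene carbon C5 with the formal negative charge, and the quaternary carbon C2 of a tert-butyl group. C2 bears three methyl groups; one of these is C1, which holds the hydrogen H1. In both reactions one bond forms and two break: H1-C5 forms, H1-C1 breaks and C2-S3 breaks. C1-C2 rises to a double bond. The changed group stands directly on S3, an atom that loses a bond, and the bond joining the group to S3 is drawn intact on both sides. In the dimethoxymethyl member the attached atom is a carbon bearing two methoxy groups and one hydrogen; in the 3,5-difluorophenyl member it is a ring carbon of the phenyl group, with fluorine on both meta positions. Each reaction gives an alkene, built from C2, C1 and the two remaining methyl groups, and a sulfide in which S3 holds the varied group and C5, now a methyl group carrying the former H1.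

A gap is called only where it is larger than 1.0 kcal/mol; the geometries come from B3LYP-D3(BJ)/def2-SVP for both kinds of energy, the harmonic frequencies from the same level; either member's barrier starts from the reactant at its lowest located minimum; every barrier below is computed at B3LYP-D3(BJ)/def2-SVP in the gas phase; a free energy here means 298.15 K and an ideal gas at 1 atm for every molecule.

In electronic energy one finds a barrier of 10.8 kcal/mol for the dimethoxymethyl member and of 9.7 kcal/mol for the 3,5-difluorophenyl member: the two lie 1.1 kcal/mol apart, and the 3,5-difluorophenyl member has the lower barrier.

In free energy, the dimethoxymethyl member has a barrier of 7.8 kcal/mol and the 3,5-difluorophenyl member one of 7.2 kcal/mol: 0.6 kcal/mol apart, and so too close to call.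

The dimethoxymethyl member's barrier moves by -3.0 kcal/mol from electronic energy to free energy, the 3,5-difluorophenyl member's by -2.5 kcal/mol; the 3,5-difluorophenyl member's barrier less the dimethoxymethyl member's makes a gap of -1.1 kcal/mol before the change and of -0.6 kcal/mol after, a move of 0.5 kcal/mol.

Across 51 counted pairs of 49 reactions in this class, barriers move by 2.2 kcal/mol in the median, gaps by 0.3 kcal/mol, each taken without its sign; in eight of ten pairs the gap moves by 0.7 kcal/mol at most; of the 17 pairs with a called gap in electronic energy the order is the same in free energy for 13, the other way round for none and too close to call for 4; the class's count takes in this pair too.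

With a further pair of the class in view, what the gap is in electronic energy serves as the estimate in free energy, and eight of ten stay within 0.7 kcal/mol of that; a single barrier is another matter: its median move, 2.2 kcal/mol, is at least twice the gap's, 0.3 kcal/mol; what is counted is what the change of the kind of energy does to a pair's gap, not the error of the harmonic treatment.

This pair's gap moves by 0.5 kcal/mol, within the allowance of 0.7 kcal/mol; and the order that is called in electronic energy cannot be called in free energy.

How often such an estimate holds was counted on some computed cases of the class; for further cases it may hold less often.

Outside that comparison, on the same geometries, the more reliable ωB97M-V/def2-TZVP gives electronic barriers of 19.3 kcal/mol for the dimethoxymethyl member and 19.4 kcal/mol for the 3,5-difluorophenyl member. By those values the two barriers are too close to rank.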